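Which bonds are made and which are lost when this diazo compound meets this alkyne, and what can I carry over to a further step of the class?

Let us start with the groups on the reacting atoms, as drawn in `O=S(=O)(c1ccccc1)[CH:6]=[N+:4]=[N-:2].c1coc([C:1]#[CH:9])n1>>O=S(=O)(c1ccccc1)[C@@H:6]1[N:4]=[N:2][C:1](c2ncco2)=[CH:9]1`. A phenylsulfonyl group sits on C6 of the diazo compound, and an oxazole ring sits on C1 of the alkyne.

The step drawn here, read from left to right, is a 1,3-dipolar cycloaddition of a diazo compound to an alkyne.

Now take each side in turn. The left side holds two molecules. One is the diazo compound: C6 bears one hydrogen and the sulfonyl sulfur, which also carries two oxygens and the phenyl ring. From C6 runs a chain of two nitrogens, with a formal positive charge on N4 and a formal negative charge on the terminal N2. The other is a terminal alkyne: C1 is triply bonded to C9, and C9 bears one hydrogen. C1 is attached to the oxazole ring through the ring carbon that lies between the ring oxygen and the ring nitrogen.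

The right side holds one molecule, built on a five-membered ring of C6, N4, N2, C1 and C9. Two bonds form: C6-C9 and N2-C1. C6-N4 drops to a single bond, and C9-C1 is drawn as a double bond in the product. The formal charges on the nitrogens are gone. C6 is now a stereocentre carrying its hydrogen, the sulfonyl group, N4 and C9, and the drawing shows one of its two mirror forms.

All energies are electronic energies in the gas phase; each reaction energy is taken between the separate, relaxed molecules of the two sides; both levels are run on one set of geometries, from B3LYP-D3(BJ)/def2-SVP.

From B3LYP-D3(BJ)/def2-SVP to ωB97M-V/def2-TZVP this step's reaction energy goes from -59.5 kcal/mol to -58.4 kcal/mol; that is a shift of +1.1 kcal/mol.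

Over 479 counted steps of this class, shifts run from -4.2 kcal/mol to -0.6 kcal/mol in eight cases of ten, with a median of -2.4 kcal/mol; among those counted, this step lies over that span.

As to a further step of the class, take 2.4 kcal/mol off its reaction energy at B3LYP-D3(BJ)/def2-SVP to estimate the one at ωB97M-V/def2-TZVP, allowing 1.8 kcal/mol, that span's farthest reach from its median; such a margin covers the move from one level to the other and says nothing of the error left at the second.

On this step: -59.5 kcal/mol less 2.4 kcal/mol gives -61.9 kcal/mol; the value computed at ωB97M-V/def2-TZVP is -58.4 kcal/mol, a gap of 3.5 kcal/mol, outside the margin.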